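Straight from the drawing: in `Fc1c(F)c(F)c([C:4]2=[CH:6][C@@H:1]3O[C@H:5]2[CH:3]=[CH:9]3)c(F)c1F>>Fc1c(F)c(F)c([C:4]#[CH:6])c(F)c1F.o1[cH:1][cH:9][cH:3][cH:5]1`, a pentafluorophenyl group sits on C4, a single hydrogen on C6, and the bridging oxygen links C1 and C5. As drawn, from left to right, this step is a retro-Diels-Alder loss of an alkyne from a 7-oxanorbornadiene to a furan. The left side is one molecule, a bicycle with seven ring atoms, six of them carbon and one oxygen, and with two carbon-carbon double bonds. The right side is two molecules. One is pentafluorophenylacetylene, `[CH:6]#[C:4]c1c(F)c(F)c(F)c(F)c1F`, a terminal alkyne on a benzene ring whose five other ring positions all carry fluorine. The other is furan, `[cH:3]1[cH:9][cH:1]o[cH:5]1`, a five-membered ring of four carbons and one oxygen, with one hydrogen on each carbon. Two bonds break: C1-C6 and C5-C4, both drawn as single bonds. No connection appears between atoms that were apart on the left side; what is new on the right lies in the bond multiplicities. C4-C6 rises to a triple bond. C1-C9 and C3-C5 each rise to a double bond. C9-C3 drops to a single bond. C4 and C6 end up in the alkyne, while C1, C9, C3 and C5 end up in the furan. C1 and C5 each carry one hydrogen and are drawn as stereocentres, and neither product has a stereocentre.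

Everything here is at B3LYP-D3(BJ)/def2-SVP in the gas phase, the geometries and harmonic frequencies too; throughout this class one molecule becomes two; the two reaction energies told here are taken between the separate, relaxed molecules of the two sides, as the product side's energy less the reactant side's; each species counts as an ideal gas at 1 atm, 298.15 K. This step's reaction energy is 14.9 kcal/mol in electronic energy and -1.3 kcal/mol in free energy: a correction of -16.2 kcal/mol. One molecule ends as two, so vibration has turned into free motion: the entropy term alone comes to -13.9 kcal/mol; zero-point energy and thermal enthalpy make up the other -2.3 kcal/mol of the correction. Over all 8,144 computed steps in which one molecule becomes two, whatever their class, none larger than 24 non-hydrogen atoms, the correction has a median of -15.1 kcal/mol, and four in five lie between -17.1 kcal/mol and -13.3 kcal/mol; where no class is known, take 15.1 kcal/mol off the electronic reaction energy and keep a margin of 2.0 kcal/mol. That margin comes from the steps counted, most of which lose a small molecule, and does not hold for every class: many steps that split a molecule take off about 18 kcal/mol. In this one class 242 steps are counted: median correction -15.6 kcal/mol, four fifths of them between -17.3 kcal/mol and -14.8 kcal/mol; this step's own correction lies inside that range. With the class known, take 15.6 kcal/mol off a further step's electronic reaction energy to get the one in free energy, with a margin of 1.7 kcal/mol, that range's farthest reach from its median; such a margin covers the correction alone and says nothing of how accurate either reaction energy is. Worked on this step, the rule by the count of molecules gives -0.2 kcal/mol; computed: -1.3 kcal/mol; 1.1 kcal/mol apart, inside the count's margin of 2.0 kcal/mol. The class's rule yields 14.9 kcal/mol less 15.6 kcal/mol, that is -0.7 kcal/mol, and leaves 0.6 kcal/mol to the computed -1.3 kcal/mol: inside the class's margin of 1.7 kcal/mol; of the two the class's rule lands nearer.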